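`Cl[C:3]#[N+:9][N-:8]c1ccccc1.C/[CH:6]=[CH:5]/C`

Take the structures first, and keep your eye on the labels. In the left-hand molecule C3 carries a chlorine atom and is drawn with a triple bond to N9. N9 bears a formal plus charge, N8 bears a formal minus charge, and N8 carries the phenyl ring. In the other molecule, C5 and C6 are the two carbons of the double bond, and each of them carries one methyl group and one hydrogen atom. Here is the whole reaction as drawn, with those labels on it: `Cl[C:3]#[N+:9][N-:8]c1ccccc1.C/[CH:6]=[CH:5]/C>>C[C@H:6]1[C:3](Cl)=[N:9][N:8](c2ccccc2)[C@@H:5]1C`. As drawn, from left to right, this step is a 1,3-dipolar cycloaddition of a nitrile imine to an alkene.

Now you read off what must change. Two bonds form, C3-C6 and N8-C5. C6-C5 drops to a single bond. C3-N9 is drawn triple on the left and double on the right, and the right-hand molecule carries no formal charges. The chlorine atom stays on C3, the phenyl ring stays on N8, and the methyl groups stay on C5 and C6. The right-hand molecule holds a ring of five atoms.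

Walk along the path with me now, from the reactant end to the product end. Two conventions come first. Here the level is B3LYP-D3(BJ)/def2-SVP in the gas phase, energies are told in electronic energy and a barrier is measured from the complex of the two partners, save where something else is named. Bond orders are Wiberg bond orders in the IAO basis. Your attention belongs on the two new bonds. How far apart are C3 and C6, and N8 and C5, on the climb? Once 25% of the stretch of the path in which the bonds change lies behind, the electronic energy at B3LYP-D3(BJ)/def2-SVP in the gas phase has come to 5.9 kcal/mol above the complex of the two partners; C3-C6 measures 2.40 Å (bond order 0.18), N8-C5 measures 2.60 Å (0.13).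

Where does the transition state lie? 27% of the stretch of the path in which the bonds change lies before the transition state. Does that make it early or late? Early or late is judged here by the bond orders: on average the two forming bonds have come 18% of their way at the transition state (early under 40%, late over 60%), which makes it early; the place on the way, in per cent of the stretch, is a second measure. And how high is it? The calculation finds a 6.0 kcal/mol barrier in electronic energy above the complex of the two partners at B3LYP-D3(BJ)/def2-SVP in the gas phase. Beside it stands an 8.9 kcal/mol barrier in electronic energy above the complex of the two partners at ωB97M-V/def2-TZVP//B3LYP-D3(BJ)/def2-SVP in the gas phase. Along the path the bonds change in one stage.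

Return now to C3-C6 and N8-C5. What do they measure towards the close of the stretch? Once 97% of the stretch of the path in which the bonds change lies behind, the electronic energy at B3LYP-D3(BJ)/def2-SVP in the gas phase has come to 42.6 kcal/mol below the complex of the two partners; C3-C6 measures 1.54 Å (bond order 0.96), N8-C5 measures 1.70 Å (0.85). The path goes on beyond the point at 97% of that stretch: the energy there is still 22.5 kcal/mol above the minimum at the product end of the path. The calculation gives a -65.1 kcal/mol reaction energy in electronic energy between the minima at the two ends of the path at B3LYP-D3(BJ)/def2-SVP in the gas phase.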